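In `C/[C:5](=[CH:4]/[C:2](C1OCCO1)=[O:3])[O:6][CH:9]=O>>C[C:5](/[CH:4]=[C:2](/C1OCCO1)[O:3][CH:9]=O)=[O:6]`, O3-C9 forms and O6-C9 breaks. The step drawn here, read from left to right, is a 1,5-shift of an acyl group between the two oxygens of an enol ester of a 1,3-dicarbonyl compound.

What is the reactant? Its chain starts at a methyl group on C5 and passes through C4, which bears one hydrogen, to C2. C5 and C4 share a double bond, and C5 also carries O6. C2 is a ketone carbon, doubly bonded to O3, and it bears a dioxolane ring, attached through the ring carbon that lies between the two ring oxygens. As drawn, O6 and C2 stand on the same side of the C4-C5 double bond.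

Which acyl group shifts? It is a formyl group. C9 bears one hydrogen and a doubly bonded oxygen, and its third bond goes to O6, which makes O6 the ester oxygen of a formate. The doubly bonded oxygen on C9 stays as drawn on both sides, as do the methyl group, the hydrogen on C4 and the dioxolane ring.

What is new in the product? O6-C9 breaks and O3-C9 forms, so the formyl group now stands on O3. C5-O6 rises to a double bond and C4-C5 drops to a single bond, so C5 is now a ketone carbon bearing the methyl group. C2-C4 rises to a double bond and O3-C2 drops to a single bond, so C2 now bears the formate oxygen O3 and the dioxolane ring on a new alkene. As drawn, O3 and C5 stand on the same side of the C2-C4 double bond.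

Both barriers are electronic energies in the gas phase, counted from the reactant at its lowest located minimum, on geometries from B3LYP-D3(BJ)/def2-SVP.

10.9 kcal/mol at B3LYP/def2-SVP, 11.4 kcal/mol at B3LYP-D3(BJ)/def2-SVP: this step's barrier moves by +0.5 kcal/mol between the two.

For that change the class's median is -0.1 kcal/mol over 160 steps computed alike; eight of ten lie between -1.7 kcal/mol and +0.3 kcal/mol; this step lies over the upper end of that span.

Between B3LYP/def2-SVP and B3LYP-D3(BJ)/def2-SVP the class's median move is small, -0.1 kcal/mol: on a next step of this class computed alike it is the allowance that counts: 1.6 kcal/mol around the barrier at B3LYP/def2-SVP with the median added, as in eight of ten or more of these steps.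

Held against this step: the sum, 10.8 kcal/mol, lies 0.6 kcal/mol from the barrier at B3LYP-D3(BJ)/def2-SVP, 11.4 kcal/mol: inside the allowance.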